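What can be read off `O[O:8][CH:3](O)[CH:7]=[O:9]` before any energy is asked for? C3 carries a hydroxyl group and, through O8, a hydroperoxy group. Its neighbour C7 is an aldehyde carbon, doubly bonded to O9. In the product `O[O:8][CH:7]1[O:9][CH:3]1O` the hydroperoxy group stands on C7, and O9 bridges C7 and C3 in a three-membered ring, while the hydroxyl group remains on C3.

Which bonds must change to get there? C3-O8 breaks and C7-O8 forms, so the hydroperoxy group moves from one carbon to the next. C3-O9 forms, which closes the three-membered ring of the product, and C7-O9 drops to a single bond. At the saddle point the reacting atoms C3, C7, O8 and O9 form a ring of four atoms.

How high is the climb, and on what terms is it counted? The convention has to be fixed: what follows is electronic energy at B3LYP-D3(BJ)/def2-SVP in the gas phase wherever nothing else is named, with each barrier counted from the minimum at the reactant end of the path. For the step itself the calculation gives a barrier in electronic energy above the minimum at the reactant end of the path at B3LYP-D3(BJ)/def2-SVP in the gas phase that comes to 58.0 kcal/mol. Where does the product end lie? The calculation gives a reaction energy in electronic energy between the minima at the two ends of the path at B3LYP-D3(BJ)/def2-SVP in the gas phase that comes to 20.4 kcal/mol.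

A sceptic now asks how much these two numbers belong to the step and how much to the level. The saddle point and the minima on both sides keep their geometries, and each further level is a single point on them.

What happens when the dispersion correction is left off and the basis set stays? The calculation gives a barrier in electronic energy above the minimum at the reactant end of the path at B3LYP/def2-SVP//B3LYP-D3(BJ)/def2-SVP in the gas phase that comes to 57.5 kcal/mol. Against the starting value, going from B3LYP-D3(BJ)/def2-SVP to B3LYP/def2-SVP//B3LYP-D3(BJ)/def2-SVP, in electronic energy in the gas phase, moves the barrier, counted from the minimum at the reactant end of the path, by 0.5 kcal/mol, which counts as about the same. The product end appears with a reaction energy in electronic energy between the minima at the two ends of the path at B3LYP/def2-SVP//B3LYP-D3(BJ)/def2-SVP in the gas phase that comes to 19.4 kcal/mol.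

What does the next level say? Here the calculation gives a barrier in electronic energy above the minimum at the reactant end of the path at M06-2X/def2-TZVP//B3LYP-D3(BJ)/def2-SVP in the gas phase that comes to 63.1 kcal/mol. As for the difference, going from B3LYP-D3(BJ)/def2-SVP to M06-2X/def2-TZVP//B3LYP-D3(BJ)/def2-SVP, in electronic energy in the gas phase, raises the barrier, counted from the minimum at the reactant end of the path, by 5.1 kcal/mol. For the product end the calculation gives a reaction energy in electronic energy between the minima at the two ends of the path at M06-2X/def2-TZVP//B3LYP-D3(BJ)/def2-SVP in the gas phase that comes to 16.4 kcal/mol.

One level remains. Its answer for the climb is a barrier in electronic energy above the minimum at the reactant end of the path at ωB97M-V/def2-TZVP//B3LYP-D3(BJ)/def2-SVP in the gas phase that comes to 59.6 kcal/mol. For the product end the calculation gives a reaction energy in electronic energy between the minima at the two ends of the path at ωB97M-V/def2-TZVP//B3LYP-D3(BJ)/def2-SVP in the gas phase that comes to 18.0 kcal/mol. Set against the geometry's own level, going from B3LYP-D3(BJ)/def2-SVP to ωB97M-V/def2-TZVP//B3LYP-D3(BJ)/def2-SVP, in electronic energy in the gas phase, raises the barrier, counted from the minimum at the reactant end of the path, by 1.6 kcal/mol.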